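Question: for the step `CO[C:9]1=[C:4](C2CCC2)[CH2:2][C:6](=O)[O:5][CH2:1]1>>CO[C:9]([C:4](C1CCC1)=[CH2:2])=[CH2:1].O=[C:6]=[O:5]`, how high is the barrier, and how far does that number differ from one level of theory to the next?

Answer: the two bonds that break are C2-C6 and C1-O5, and no bond forms between atoms that were apart. The other changes are changes of order. C2-C4 rises to a double bond, C9-C1 rises to a double bond and O5-C6 rises to a double bond, while C4-C9 drops to a single bond. The ring as drawn has six atoms, C9, C4, C2, C6, O5 and C1, with the methoxy group on C9, the cyclobutyl group on C4 and a carbonyl oxygen on C6. Cutting the two ring bonds releases C6 with both its oxygens as carbon dioxide, `O=C=O`. The four carbons C2, C4, C9 and C1 remain as a chain, the diene `C=C(OC)C(=C)C1CCC1`, which still carries both groups. As drawn, from left to right, this step is a retro-hetero-Diels-Alder loss of carbon dioxide from a 3,6-dihydro-2-pyranone to a diene.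

The saddle point and the minima on both sides were optimised at B3LYP-D3(BJ)/def2-SVP in the gas phase, and each further level is a single point on those geometries. Two questions are open. How high does the saddle point stand above the reactant, and what does the reaction energy come to?

Barriers are counted from the reactant at its lowest located minimum; unless something else is named they are given in electronic energy, in the gas phase, at B3LYP-D3(BJ)/def2-SVP. For the climb from `COC1=C(C2CCC2)CC(=O)OC1`, the calculation finds a 36.7 kcal/mol barrier in electronic energy above the reactant at its lowest located minimum at B3LYP-D3(BJ)/def2-SVP in the gas phase. The balance of the whole step is a -1.2 kcal/mol reaction energy in electronic energy between the separate, relaxed molecules of the two sides at B3LYP-D3(BJ)/def2-SVP in the gas phase.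

Next comes B3LYP/6-31G(d). Here the step has a 37.1 kcal/mol barrier in electronic energy above the reactant at its lowest located minimum at B3LYP/6-31G(d)//B3LYP-D3(BJ)/def2-SVP in the gas phase. Its balance comes out as a -3.7 kcal/mol reaction energy in electronic energy between the separate, relaxed molecules of the two sides at B3LYP/6-31G(d)//B3LYP-D3(BJ)/def2-SVP in the gas phase. In electronic energy in the gas phase, the change from B3LYP-D3(BJ)/def2-SVP to B3LYP/6-31G(d)//B3LYP-D3(BJ)/def2-SVP moves the barrier, counted from the reactant at its lowest located minimum, by 0.4 kcal/mol, which counts as about the same.

The remaining level is ωB97X-D/def2-SVP. The step now has a 44.9 kcal/mol barrier in electronic energy above the reactant at its lowest located minimum at ωB97X-D/def2-SVP//B3LYP-D3(BJ)/def2-SVP in the gas phase. Its balance comes out as a 2.6 kcal/mol reaction energy in electronic energy between the separate, relaxed molecules of the two sides at ωB97X-D/def2-SVP//B3LYP-D3(BJ)/def2-SVP in the gas phase. In electronic energy in the gas phase, the change from B3LYP-D3(BJ)/def2-SVP to ωB97X-D/def2-SVP//B3LYP-D3(BJ)/def2-SVP raises the barrier, counted from the reactant at its lowest located minimum, by 8.2 kcal/mol. Outside that comparison, ωB97M-V/def2-TZVP, which benchmarks usually find more accurate, gives this step a barrier of 43.3 kcal/mol and a reaction energy of -2.2 kcal/mol on the same geometries. In electronic energy the step is therefore downhill, not uphill.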